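How large is the gap between two kinds of calculation for the barrier of this step, and what allowance belongs on a next step of its class?

Start with the drawing, `C=[CH:5]/[N:6]=[C:7](/O)[NH:8]O>>O[C:7]#[N:6].C=[CH:5][NH:8]O`: a vinyl group sits on N6, C7 carries a hydroxyl group, and its neighbour N8 carries a hydrogen and a hydroxyl group of its own. What changes in this step is this: a carbon-nitrogen bond forms, two carbon-nitrogen bonds break and a carbon-nitrogen double bond becomes a triple bond; the class of this step holds steps that start from one molecule, taken from a public data set and computed anew, that share one pattern of such changes with it. Membership goes by the changing bonds and by which of them share an atom, not by what else the molecule bears; the largest member has 9 non-hydrogen atoms.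

Now take the reacting atoms one at a time. C5 is the vinyl carbon that bears one hydrogen, with a double bond to the methylene end. N6 stands between C5 and C7 and bears no hydrogen. C7 also bears no hydrogen, and it joins N6 by a double bond and N8 by a single bond. In the step, the vinyl group passes from N6 to N8: C5-N6 breaks, N8-C5 forms, N8-C7 breaks, and C7-N6 rises to a triple bond. At the saddle point C5, N6, C7 and N8 form a ring of four atoms. One product is cyanic acid, with C7 bearing N6 and its hydroxyl group. The other is a hydroxylamine whose N8 now bears the vinyl group.

On geometries from B3LYP-D3(BJ)/def2-SVP throughout: electronic energies in the gas phase, with barriers from the minimum at the reactant end of the path. Between B3LYP-D3(BJ)/def2-SVP and ωB97M-V/def2-TZVP this step's barrier moves by -3.1 kcal/mol: from 84.8 kcal/mol to 81.7 kcal/mol. The class's own record, 36 steps computed alike: a median move of -2.5 kcal/mol, eight of ten from -4.3 kcal/mol to +1.8 kcal/mol: this step lies inside that span. The class's median move, -2.5 kcal/mol, is smaller than the allowance, so it is the allowance that counts; for a next step computed alike expect the barrier at ωB97M-V/def2-TZVP within 4.3 kcal/mol of its barrier at B3LYP-D3(BJ)/def2-SVP plus the class's median: the sum lay that near in eight of ten or more of the steps counted. If nothing is added, this step's barrier at B3LYP-D3(BJ)/def2-SVP is 3.1 kcal/mol off the one at ωB97M-V/def2-TZVP; once the median is added the distance is 0.6 kcal/mol (the sum: 82.3 kcal/mol): within the allowance. This step is itself among the 36 steps counted.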